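Which groups sit on the reacting atoms? In the reactant `C/[CH:8]=[C:7](C)\[C:1](C)=[CH:2]\O` the four labelled carbons form a chain, C8, C7, C1, C2. The end carbon C8 bears a methyl group and a hydrogen, and the other end carbon, C2, bears the hydroxyl group and a hydrogen. The inner carbons C7 and C1 each carry a methyl group.

Which bonds must change? In both channels the C2-C8 bond forms, so the four labelled atoms make a four-membered ring. C1-C2 drops to a single bond, C7-C8 drops to a single bond, and C1-C7 rises to a double bond.

By what do the channels go, then? By name only, for they are one and the same reaction. Channel 2 is drawn as giving `C[C:1]1=[C:7](C)[C@H:8](C)[C@@H:2]1O`, channel 1 as giving `C[C:7]1=[C:1](C)[C@H:2](O)[C@@H:8]1C`, and the two drawings differ only in the stereodescriptors at C8 and C2. These are mirror images, and the reaction gives both enantiomers. Any gap between the channels' numbers comes only from the shapes of the structures computed, not from the hand drawn.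

What would one expect from the structures alone? The forecaster reasoned that the two ends of the chain would have to turn in the same sense for the ring to close. It reasoned that the methyl group on C8 and the hydroxyl group on C2 would then finish on the same side of the ring in both products. The forecaster concluded that the two products should be mirror images of each other, and that the two channels should be the two senses of that common turning. The forecaster argued that the two transition states would likewise be mirror images, so that their energies should coincide.

What do the saddle points show? A word on terms: by bond order is meant the Wiberg bond order in the IAO basis, by charge the IAO charge, at B3LYP-D3(BJ)/def2-SVP on the data set's geometries. In the calculation the transition state is central in both channels, and the two channels are about the same in the C2-C8 distance, the charge on C2 and the charge on C8, all at the transition state.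

How high are the barriers? For the energies, the level is B3LYP-D3/TZVP in the gas phase and the energies are given in electronic energy, unless something else is named; a barrier is counted from the reactant as the data set optimised it on its own. The energies are the RGD1 data set's own, at B3LYP-D3/TZVP; the set assigned each saddle point to its reaction with a trained classifier and reports no path followed from any of them at a DFT level; bond orders and charges are ours, at B3LYP-D3(BJ)/def2-SVP on the data set's geometries. The calculation finds that the barrier in electronic energy at B3LYP-D3/TZVP in the gas phase (above the reactant as the data set optimised it on its own) of channel 2 and that of channel 1 lie 0.8 kcal/mol apart, which counts as about the same. On the two barriers: the blind forecast that the two barriers would come out about the same holds: the barrier in electronic energy at B3LYP-D3/TZVP in the gas phase (above the reactant as the data set optimised it on its own) on channel 1, 37.1 kcal/mol, and that on channel 2, 36.3 kcal/mol, are about the same.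

And the two product sides? For the ring closure the calculation gives a reaction energy on channel 2 of 7.2 kcal/mol in electronic energy at B3LYP-D3/TZVP in the gas phase (between the molecules of the two sides, each as the data set optimised it on its own). It also gives a reaction energy on channel 1 of 7.2 kcal/mol in electronic energy at B3LYP-D3/TZVP in the gas phase (between the molecules of the two sides, each as the data set optimised it on its own). Set side by side, the reaction energy in electronic energy at B3LYP-D3/TZVP in the gas phase (between the molecules of the two sides, each as the data set optimised it on its own) on channel 1, 7.2 kcal/mol, and that on channel 2, 7.2 kcal/mol, are about the same.

What is the verdict between the two? In electronic energy channel 2 and channel 1 lie close together, and as they are the same reaction, there is no winner to name.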